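`C[C:7](C)(c1ccc(C#N)cc1)[C:5](=[O:8])[N-:9][Br:3]`

I start with the left side of the arrow. C7 is a carbon with four carbon neighbours: two methyl groups, a benzene ring and C5. The ring carries a cyano group para to C7. C5 is a carbonyl carbon, double-bonded to O8 and single-bonded to N9. N9 bears the formal negative charge and holds Br3. So the anion has a halogen on the nitrogen, a carbonyl group next to that nitrogen, and a carbon without hydrogen on the other side of the carbonyl. I write the step out: `C[C:7](C)(c1ccc(C#N)cc1)[C:5](=[O:8])[N-:9][Br:3]>>C[C:7](C)(c1ccc(C#N)cc1)[N:9]=[C:5]=[O:8].[Br-:3]`. The step drawn here, read from left to right, is a Hofmann rearrangement of an N-haloamide anion to an isocyanate and a halide ion.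

Now the right side. N9 sits directly on C7. C5 stands between N9 and O8, with two double bonds drawn at it. Br3 stands alone as an anion. The methyl groups and the ring stay on C7 on both sides. N9 has two neighbours on the left, C5 and Br3. On the right it has two as well, C7 and C5. C5 has three neighbours on the left and two on the right.

I list the changes. C7-N9 forms. C7-C5 breaks. N9-Br3 breaks. C5-N9 rises to a double bond. That makes two bonds that break and one that forms, and C7 swaps C5 for N9 as its partner. The structures end there. The rest needs numbers, and I fix the terms for them now. Unless something else is named, an energy here is an electronic energy at B3LYP-D3(BJ)/ma-def2-SVP (with p functions on hydrogen) in a conductor-like polarizable continuum model of water and a barrier is counted from the minimum at the reactant end of the path; the geometries were optimised in that medium too. Bond orders are Wiberg bond orders in the IAO basis.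

I look at N9, Br3 and C7. At 26% of the stretch of the path in which the bonds change, the electronic energy at B3LYP-D3(BJ)/ma-def2-SVP (with p functions on hydrogen) in a conductor-like polarizable continuum model of water is 12.8 kcal/mol above the minimum at the reactant end of the path, with C7-N9 at 2.30 Å (bond order 0.12), C7-C5 at 1.77 Å (0.60), N9-Br3 at 2.40 Å (0.53). Where does the transition state lie? Early or late is judged here by the bond orders: on average the three forming and breaking bonds have come 42% of their way at the transition state (early under 40%, late over 60%), which makes it central; the place on the way, in per cent of the stretch, is a second measure. How high is the climb to it? The calculation gives a barrier that comes to 13.9 kcal/mol in electronic energy above the minimum at the reactant end of the path at B3LYP-D3(BJ)/ma-def2-SVP (with p functions on hydrogen) in a conductor-like polarizable continuum model of water. Beside it stands a barrier that comes to 20.3 kcal/mol in electronic energy above the minimum at the reactant end of the path at ωB97M-V/def2-TZVP//B3LYP-D3(BJ)/ma-def2-SVP (with p functions on hydrogen) in a conductor-like polarizable continuum model of water. Which has come further at the transition state, N9-Br3 or C7-N9? At the transition state, N9-Br3 is further along than C7-N9. Do the three bonds change together or one after the other? Along the path N9-Br3 changes before C7-N9, and along the path C7-N9 lags behind C7-C5. Along the path the bonds change in one stage. At what point does each of the three pass the middle of its change? N9-Br3 reaches half of its change at 29% of the stretch of the path in which the bonds change, C7-C5 reaches half of its change at 34% of that stretch, and C7-N9 reaches half of its change at 62% of that stretch.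

I return to C7, N9 and Br3. At 98% of the stretch of the path in which the bonds change, the electronic energy at B3LYP-D3(BJ)/ma-def2-SVP (with p functions on hydrogen) in a conductor-like polarizable continuum model of water is 29.7 kcal/mol below the minimum at the reactant end of the path, with C7-N9 at 1.53 Å (bond order 0.84), C7-C5 at 2.23 Å (0.04), N9-Br3 at 3.22 Å (0.01). The path goes on beyond the point at 98% of that stretch: the energy there is still 15.9 kcal/mol above the minimum at the product end of the path. The step has a reaction energy that comes to -45.6 kcal/mol in electronic energy between the minima at the two ends of the path at B3LYP-D3(BJ)/ma-def2-SVP (with p functions on hydrogen) in a conductor-like polarizable continuum model of water.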